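Let us start at the board with the four-membered ring as drawn, `CC[C:1]1=[CH:3][C:4](=O)[C@H:7]1Cl`. The ethyl group sits on C1, and C1 carries the ring double bond to C3, which bears one hydrogen. C3 is joined to the carbonyl carbon C4. The chlorine sits on C7, the ring carbon that links C4 and C1.

As drawn, from left to right, this step is an electrocyclic ring opening of a cyclobutenone to a vinylketene.

On the right we draw `CC/[C:1]([CH:3]=[C:4]=O)=[CH:7]\Cl`, an open chain with the ethyl group on C1 and the chlorine on C7. C4-C7 breaks. C1-C7 rises to a double bond, and so does C4-C3. C3-C1 drops to a single bond.

We work with one set of geometries: the saddle point and the minima on both sides were optimised at B3LYP-D3(BJ)/def2-SVP. The other two levels, B3LYP/def2-SVP and ωB97X-D/def2-TZVP, are single points on those geometries. So we can put our questions to the board. How high does this saddle point stand above the ring? How far does that number differ from level to level? And what separates the ring from the open chain at each level?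

What follows is electronic energy at B3LYP-D3(BJ)/def2-SVP in the gas phase wherever nothing else is named, with each barrier counted from the reactant at its lowest located minimum.

We begin with the dispersion term, the one thing that separates the geometry's own level from the first single point. At B3LYP-D3(BJ)/def2-SVP, in electronic energy, the D3(BJ) dispersion term moves the barrier, counted from the reactant at its lowest located minimum, by 0.6 kcal/mol, which counts as about the same. The second single point carries another functional and another basis set. Set against B3LYP-D3(BJ)/def2-SVP, ωB97X-D/def2-TZVP//B3LYP-D3(BJ)/def2-SVP raises the barrier, counted from the reactant at its lowest located minimum, by 3.8 kcal/mol, both in electronic energy in the gas phase.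

Now, what is the height of the saddle point itself? With the saddle point and the minima on both sides kept as optimised at B3LYP-D3(BJ)/def2-SVP, the barrier in electronic energy above the reactant at its lowest located minimum in the gas phase comes to 22.5 kcal/mol at B3LYP-D3(BJ)/def2-SVP, 23.1 kcal/mol at B3LYP/def2-SVP and 26.3 kcal/mol at ωB97X-D/def2-TZVP.

That leaves the two ends of the step, `CCC1=CC(=O)[C@H]1Cl` and `CC/C(C=C=O)=C\Cl`. At the geometry's own level the calculation has a reaction energy of -2.4 kcal/mol in electronic energy between the separate, relaxed molecules of the two sides at B3LYP-D3(BJ)/def2-SVP in the gas phase. For the first single point we write down a reaction energy of -1.8 kcal/mol in electronic energy between the separate, relaxed molecules of the two sides at B3LYP/def2-SVP//B3LYP-D3(BJ)/def2-SVP in the gas phase. The second single point brings a reaction energy of 0.6 kcal/mol in electronic energy between the separate, relaxed molecules of the two sides at ωB97X-D/def2-TZVP//B3LYP-D3(BJ)/def2-SVP in the gas phase.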